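Two bonds have to be made in `CC(C)(C)[N:4]=[N+:2]=[N-:8].CO[C:5](C)=[CH2:7]>>CO[C@:5]1(C)[N:8]=[N:2][N:4](C(C)(C)C)[CH2:7]1`: N4-C7 and N8-C5. Of the bonds drawn in the two reactants, C7-C5 drops to a single bond and N4-N2 drops to a single bond. N4 is the azide nitrogen that carries the tert-butyl group, and N8 is the terminal nitrogen at the other end of the azide chain. On the alkene, C7 is the methylene end, while C5 carries the methoxy group and a methyl group. So N4 ends up on the methylene carbon and N8 on the carbon with the methoxy group, and the five atoms C5, N8, N2, N4 and C7 close a ring in the product `CO[C@@]1(C)CN(C(C)(C)C)N=N1`.

As drawn, from left to right, this step is a 1,3-dipolar cycloaddition of an azide to an alkene.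

At the saddle point of this step the reacting atoms form a ring of five atoms. That saddle point and the minima on both sides were optimised at B3LYP-D3(BJ)/def2-SVP, and every other level named below is a single point on those geometries. Two questions are open. How high is the barrier for this one saddle point at each level, and how large is the shift against the geometry's own level? And what does each level give for the reaction energy?

Unless something else is named, barriers are counted from the separated molecules and given in electronic energy, in the gas phase, at B3LYP-D3(BJ)/def2-SVP. The optimised saddle point itself comes with a barrier of 21.4 kcal/mol in electronic energy above the separated molecules at B3LYP-D3(BJ)/def2-SVP in the gas phase. For the reaction as a whole, the calculation arrives at a reaction energy of -23.2 kcal/mol in electronic energy between the separate, relaxed molecules of the two sides at B3LYP-D3(BJ)/def2-SVP in the gas phase.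

The next level takes the dispersion term away and keeps the basis set. On those geometries the calculation now yields a barrier of 28.9 kcal/mol in electronic energy above the separated molecules at B3LYP/def2-SVP//B3LYP-D3(BJ)/def2-SVP in the gas phase. Its counterpart for the reaction as a whole is a reaction energy of -15.9 kcal/mol in electronic energy between the separate, relaxed molecules of the two sides at B3LYP/def2-SVP//B3LYP-D3(BJ)/def2-SVP in the gas phase. At B3LYP-D3(BJ)/def2-SVP, in electronic energy, the D3(BJ) dispersion term lowers the barrier, counted from the separated molecules, by 7.5 kcal/mol.

Next comes a different functional on the same basis set, again with the dispersion term. The saddle point there carries a barrier of 21.8 kcal/mol in electronic energy above the separated molecules at PBE0-D3(BJ)/def2-SVP//B3LYP-D3(BJ)/def2-SVP in the gas phase. The reaction itself comes with a reaction energy of -30.6 kcal/mol in electronic energy between the separate, relaxed molecules of the two sides at PBE0-D3(BJ)/def2-SVP//B3LYP-D3(BJ)/def2-SVP in the gas phase. From B3LYP-D3(BJ)/def2-SVP to PBE0-D3(BJ)/def2-SVP//B3LYP-D3(BJ)/def2-SVP the barrier, counted from the separated molecules, moves by 0.4 kcal/mol: the two values count as about the same; both barriers are in electronic energy in the gas phase.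

The remaining two single points share a third functional and differ in their basis sets. With the basis set used so far, the saddle point carries a barrier of 25.8 kcal/mol in electronic energy above the separated molecules at ωB97X-D/def2-SVP//B3LYP-D3(BJ)/def2-SVP in the gas phase. The reaction itself comes with a reaction energy of -30.3 kcal/mol in electronic energy between the separate, relaxed molecules of the two sides at ωB97X-D/def2-SVP//B3LYP-D3(BJ)/def2-SVP in the gas phase. From B3LYP-D3(BJ)/def2-SVP to ωB97X-D/def2-SVP//B3LYP-D3(BJ)/def2-SVP the barrier, counted from the separated molecules, rises by 4.4 kcal/mol; both barriers are in electronic energy in the gas phase. On the second basis set, the calculation shows a barrier of 26.9 kcal/mol in electronic energy above the separated molecules at ωB97X-D/6-311+G(d,p)//B3LYP-D3(BJ)/def2-SVP in the gas phase. For the reaction as a whole there stands a reaction energy of -27.2 kcal/mol in electronic energy between the separate, relaxed molecules of the two sides at ωB97X-D/6-311+G(d,p)//B3LYP-D3(BJ)/def2-SVP in the gas phase. From B3LYP-D3(BJ)/def2-SVP to ωB97X-D/6-311+G(d,p)//B3LYP-D3(BJ)/def2-SVP the barrier, counted from the separated molecules, rises by 5.5 kcal/mol; both barriers are in electronic energy in the gas phase.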